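In `C[c:10]1[n:8][n:6][cH:9][n:7][n:5]1` the ring carbon C10 bears a methyl group and the ring carbon C9 bears a hydrogen. C10 stands between the ring nitrogens N5 and N8, and C9 stands between N6 and N7. In `[CH:3]#[C:4]C(C)=O` the alkyne carbon C4 bears the acetyl group, while the alkyne carbon C3 is the terminal one and bears a hydrogen. The step as drawn joins the two: `C[c:10]1[n:8][n:6][cH:9][n:7][n:5]1.CC(=O)[C:4]#[CH:3]>>CC(=O)[C:4]1=[CH:3][C@@:10]2(C)[N:8]=[N:6][C@@H:9]1[N:7]=[N:5]2`. As drawn, from left to right, this step is a Diels-Alder reaction of an azine with an alkyne. Two bonds form, C10-C3 and C9-C4, and the two carbons of the alkyne become a bridge between C10 and C9. In the drawn product N5-N7 and N8-N6 are double bonds, and C3-C4 is a double bond with the acetyl group on C4.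

From the structures the forecaster reasoned that ring and alkyne would both be poor in electrons. It concluded that the orbital match would be mediocre and that the barrier should sit higher than for an electron-rich partner. The forecaster argued that the acetyl group would give C3 the larger orbital coefficient. It judged the methyl-bearing C10 to be the better donor carbon, which is probably mistaken, as a methyl group on one end of a diene usually makes the far end, here C9, the better donor. The forecaster expected C10-C3 to develop first and C9-C4 to lag behind. The forecaster pictured both bonds partly formed at a central transition state. No bond should break in this step, so the forecaster concluded that a single stage would carry the whole path.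

Here the level is B3LYP-D3(BJ)/def2-SVP in the gas phase, energies are told in electronic energy and a barrier is measured from the complex of the two partners, save where something else is named. Bond orders are Wiberg bond orders in the IAO basis. The pairs to watch are C10 with C3 and C9 with C4. For these two contacts, 2% into the stretch of the path in which the bonds change, the electronic energy at B3LYP-D3(BJ)/def2-SVP in the gas phase stands at 10.6 kcal/mol above the complex of the two partners; C10-C3 is 2.56 Å long (bond order 0.06), C9-C4 is 2.63 Å long (0.05). Where does the transition state lie on this stretch? 41% of the stretch of the path in which the bonds change lies before the transition state. Concerning its position, the blind forecast that the transition state would be central does not hold: judged by how far the bond changes have come at the transition state, 31% on average (under 40% early, over 60% late), the transition state is early; the per cent of the stretch says where it lies on the way, which is another measure. How high does it stand? The calculation gives a barrier of 22.2 kcal/mol in electronic energy above the complex of the two partners at ωB97M-V/def2-TZVP//B3LYP-D3(BJ)/def2-SVP in the gas phase. Beside it stands a barrier of 20.5 kcal/mol in electronic energy above the complex of the two partners at B3LYP-D3(BJ)/def2-SVP in the gas phase. The blind forecast of 24.0 kcal/mol for the barrier in electronic energy above the complex of the two partners at B3LYP-D3(BJ)/def2-SVP in the gas phase came out 3.5 kcal/mol too high.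

Do C10-C3 and C9-C4 change one after the other? The blind forecast that C10-C3 would change before C9-C4 along the path does not hold: along the path C10-C3 and C9-C4 change together. On progress along the stretch, C10-C3 has made half of its change by 54% of the stretch of the path in which the bonds change, and C9-C4 has made half of its change by 57% of that stretch. Measured at the saddle point, C10-C3 and C9-C4 are about equally far along at the transition state. The blind forecast that the path would run in one stage holds: the path has a single stage. For C10-C3 and C9-C4 once more, 99% into the stretch of the path in which the bonds change, the electronic energy at B3LYP-D3(BJ)/def2-SVP in the gas phase stands at 24.8 kcal/mol below the complex of the two partners; C10-C3 is 1.53 Å long (bond order 0.99), C9-C4 is 1.52 Å long (0.98). From the point at 99% of that stretch the energy has 12.6 kcal/mol yet to fall to the minimum at the product end of the path. The step as a whole has a reaction energy of -37.4 kcal/mol in electronic energy between the minima at the two ends of the path at B3LYP-D3(BJ)/def2-SVP in the gas phase.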